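Let us begin with what the forecaster could see and what it could not. It had the structures, the bonds that change, the level and the medium in front of it, and it had no number from any calculation. We write the step on the board: `c1(ccc(cc1)CSc1cc[c:3]([Cl:9])c2c1non2)OC.c1[n-:1]ccc1>>c1c(OC)ccc(c1)CSc1cc[c:3](c2c1non2)-[n:1]1cccc1.[Cl-:9]`. The drawing shows an attack of an anionic nucleophile at an aromatic carbon that carries a halogen. Two bonds change here: C3-N1 forms and C3-Cl9 breaks.

Now let us follow the forecaster's reasoning on the height of the step. The forecaster reasoned that the fused oxadiazole ring next to C3 would act as a strong electron sink. It expected that ring to take up negative charge as the new bond formed. It thought the thioether opposite C3 would slightly offset this activation. The forecaster judged the pyrrolide a rather weak nucleophile for an anion, because its charge would be spread over the ring. Its attack should therefore cost more than that of a localized anion. The forecaster argued that ion-dipole contact between the partners would be partly given up at the saddle point.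

On the bonds, the forecaster expected chloride to be a good leaving group and the pyrrolide a poor donor. Any adduct should therefore be shallow. The forecaster pictured one dominant transition state close to the addition adduct. The new bond from C3 to N1 should be well developed but longer than a normal single bond. The bond from C3 to Cl9 should be moderately stretched beyond its usual length.

Now we go to the calculation. Behind both energies and geometries stands a neural network potential named OrbMol v2. The measure is gas-phase electronic energy, from the two partners' complex. For the height of the step, the computation finds a barrier that comes to 7.8 kcal/mol. The blind forecast of 12.0 kcal/mol for the barrier ended up 4.2 kcal/mol too high. Across the whole step we record a reaction energy that comes to -27.5 kcal/mol between the path's two minima, the products staying together as one complex. A single arrangement and conformer of the partners was followed, and a lower one may exist.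

Next we look at the transition state itself. GFN2-xTB supplied both the charges and the Wiberg bond orders. For the two partners, the pyrrolide has given up electron density at the transition state, and the substrate has taken up electron density at the saddle point.

Take the bond to the pyrrolide nitrogen. We write down C3-N1 measuring 1.40 Å at the product end, and beside it C3-N1 measuring 2.05 Å in the transition state. The guess of 1.90 Å for C3-N1 came out 0.15 Å too short. The same picture carries a C3-N1 bond order of 0.34, and for the bond to chlorine it carries a C3-Cl9 bond order of 0.95.

That leaves the length of the bond to chlorine. On the board go C3-Cl9 measuring 1.72 Å at the start of the path and C3-Cl9 measuring 1.75 Å at the saddle point. The forecast of 1.95 Å for C3-Cl9 came out 0.20 Å too long. The potential imitates ωB97M-V in def2-TZVPD. To agree with DFT on steps of this kind, the energy of the saddle point was lowered by three tenths of a kcal/mol.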